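Which bonds have to be made and broken in `COC(=O)[C:3]#[N+:9][N-:1]C.CO[C:6](C)=[CH2:4]>>COC(=O)[C:3]1=[N:9][N:1](C)[CH2:4][C@:6]1(C)OC`?

Two bonds have to be made, C3-C6 and N1-C4, and none has to be broken outright; C3-N9 is triple on the left and double on the right, and C6-C4 drops to a single bond.

The step drawn here, read from left to right, is a 1,3-dipolar cycloaddition of a nitrile imine to an alkene.

Look at the left side, one molecule at a time. In `C[N-:1][N+:9]#[C:3]C(=O)OC` the atoms C3, N9 and N1 form a chain: C3 carries a methyl ester group, N9 has a formal positive charge, and N1 has a formal negative charge and carries a methyl group. In `[CH2:4]=[C:6](C)OC` the double bond joins C6 to C4; C6 carries a methoxy group and a methyl group, and C4 is a methylene end.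

On the right stands a single neutral molecule, `COC(=O)[C:3]1=[N:9][N:1](C)[CH2:4][C@:6]1(C)OC`, with a ring of five atoms in the order C3, N9, N1, C4, C6. Its C6 has four neighbours and no hydrogen: the methoxy oxygen, the methyl carbon, C3 and C4. Its N1 has three neighbours: N9, C4 and the methyl carbon.

Reaction energies are differences between the separate, relaxed molecules of the two sides; the energies are electronic, in the gas phase; both levels are run on one set of geometries, from B3LYP-D3(BJ)/def2-SVP.

The reaction energy of this step is -60.8 kcal/mol at M06-2X/def2-TZVP, -64.7 kcal/mol at ωB97M-V/def2-TZVP, a shift of -3.9 kcal/mol.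

For this class (323 counted steps), the median shift is -3.4 kcal/mol, with eight of ten between -4.1 kcal/mol and -2.9 kcal/mol; this step is among those counted and lies inside that span.

For a further step in this class, the reaction energy at ωB97M-V/def2-TZVP is estimated as the one at M06-2X/def2-TZVP less 3.4 kcal/mol, give or take 0.7 kcal/mol, that span's farthest reach from its median; it is the shift's spread that the margin measures: how near either level comes to the true value is another matter.

Worked on this step, -60.8 kcal/mol less 3.4 kcal/mol makes -64.2 kcal/mol; the value computed at ωB97M-V/def2-TZVP is -64.7 kcal/mol, 0.5 kcal/mol away, inside the margin.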